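Question: how high is the barrier of this step, and on what does its number depend?

The step as drawn is `COC(=O)[c:5]1[n:10][n:3][cH:11][n:7][n:8]1.[CH:4]#[CH:1]>>COC(=O)[C@@:5]12[N:10]=[N:3][C@@H:11]([N:7]=[N:8]1)[CH:1]=[CH:4]2`. C5 carries the ester group and sits between N8 and N10 in the six-membered ring. C11 carries a hydrogen and sits between N3 and N7. C4 and C1, the two carbons of the alkyne, carry one hydrogen each. Two bonds form, C5-C4 and C11-C1, and they close a bicyclic frame. C4-C1 is drawn triple on the left and double on the right. N8-N7 and N10-N3 rise to double bonds.

As drawn, from left to right, this step is a Diels-Alder reaction of an azine with an alkyne.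

One would expect the four ring nitrogens and the ester group on C5 to make the ring a strong electron acceptor. The forecaster reasoned that the alkyne was a poor donor and that its linear frame had to bend as the bonds formed. The forecaster judged that so simple an alkyne would demand noticeably more activation than electron-rich partners. The forecaster reasoned that two sigma bonds would form at the cost of one pi bond of the alkyne and one of the ring. It thought that the ring would lose its stabilisation and that the rigid product would give back some of the gain; it still expected the adduct to lie below the separated molecules.

Here the level is ωB97M-V/def2-TZVP//B3LYP-D3(BJ)/def2-SVP in the gas phase, energies are told in electronic energy and a barrier is measured from the separated molecules, save where something else is named. The calculation gives the step a 14.4 kcal/mol barrier above the separated molecules, in electronic energy at ωB97M-V/def2-TZVP//B3LYP-D3(BJ)/def2-SVP in the gas phase. The blind forecast of 20.0 kcal/mol for the barrier in electronic energy above the separated molecules at ωB97M-V/def2-TZVP//B3LYP-D3(BJ)/def2-SVP in the gas phase came out 5.6 kcal/mol too high.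

The next question is what the kind of energy does to that figure. Zero-point energy brings a 15.7 kcal/mol barrier above the separated molecules, in electronic energy with zero-point energy at ωB97M-V/def2-TZVP//B3LYP-D3(BJ)/def2-SVP in the gas phase. Enthalpy brings a 14.5 kcal/mol barrier above the separated molecules, in enthalpy at ωB97M-V/def2-TZVP//B3LYP-D3(BJ)/def2-SVP in the gas phase. The free energy of the step stands at a 26.6 kcal/mol barrier above the separated molecules, in free energy (harmonic, 1 atm) at ωB97M-V/def2-TZVP//B3LYP-D3(BJ)/def2-SVP in the gas phase. The low-mode treatment gives a 26.5 kcal/mol barrier above the separated molecules, in free energy (low modes after Grimme, 1 atm) at ωB97M-V/def2-TZVP//B3LYP-D3(BJ)/def2-SVP in the gas phase.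

The standard state of a free energy for dissolved molecules is a fixed reference concentration of each species, the molar one, in place of a fixed gas pressure. On that footing the climb is a 24.7 kcal/mol barrier above the separated molecules, in free energy (harmonic, 1 M) at ωB97M-V/def2-TZVP//B3LYP-D3(BJ)/def2-SVP in the gas phase. Its low-mode counterpart is a 24.6 kcal/mol barrier above the separated molecules, in free energy (low modes after Grimme, 1 M) at ωB97M-V/def2-TZVP//B3LYP-D3(BJ)/def2-SVP in the gas phase.

The count can also begin at the minimum where the two partners already touch. From that start the saddle point has a 19.4 kcal/mol barrier above the complex of the two partners, in electronic energy at ωB97M-V/def2-TZVP//B3LYP-D3(BJ)/def2-SVP in the gas phase. The free-energy counterpart is a 22.6 kcal/mol barrier above the complex of the two partners, in free energy (harmonic, 1 M) at ωB97M-V/def2-TZVP//B3LYP-D3(BJ)/def2-SVP in the gas phase.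

The last question is where the step leads. The path ends with a reaction energy of -40.5 kcal/mol between the minima at the two ends of the path, in electronic energy at ωB97M-V/def2-TZVP//B3LYP-D3(BJ)/def2-SVP in the gas phase. The step also has a reaction energy of -45.4 kcal/mol between the separate, relaxed molecules of the two sides, in electronic energy at ωB97M-V/def2-TZVP//B3LYP-D3(BJ)/def2-SVP in the gas phase. The blind forecast of -31.0 kcal/mol for the reaction energy in electronic energy between the separate, relaxed molecules of the two sides at ωB97M-V/def2-TZVP//B3LYP-D3(BJ)/def2-SVP in the gas phase came out 14.4 kcal/mol too high.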